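The bonds at stake in `CO[C:2]1=[CH:3][CH2:7][S:10](=O)(=O)[CH2:6][CH:9]=[CH:4]1>>CO/[C:2]([CH:3]=[CH2:7])=[CH:4]/[CH:9]=[CH2:6].O=[S:10]=O` are C7-S10 and C6-S10, which break, and C7-C3, C2-C4 and C9-C6, which rise to double bonds. The step drawn here, read from left to right, is a cheletropic loss of sulfur dioxide from a 2,7-dihydrothiepine 1,1-dioxide to a hexa-1,3,5-triene whose middle double bond is cis along the chain. The reactant `CO[C:2]1=[CH:3][CH2:7][S:10](=O)(=O)[CH2:6][CH:9]=[CH:4]1` is a seven-membered ring of six carbon atoms and one sulfur atom. Its sulfur, S10, carries two oxygen atoms and is bonded to the methylene carbons C7 and C6, each of which bears two hydrogens. Two double bonds stand in the ring, C3-C2 and C4-C9, and the single bond C2-C4 joins them. A methoxy group stands on C2, which bears no hydrogen, while C3, C4 and C9 each carry one hydrogen. One product, `[CH2:6]=[CH:9]/[CH:4]=[C:2](\[CH:3]=[CH2:7])OC`, is an open chain of six carbon atoms running C7, C3, C2, C4, C9, C6, with methylene ends at C7 and C6 and with C2 and C4 as the carbons of its middle double bond. The other product, `O=[S:10]=O`, is sulfur dioxide, made up of S10 and its two oxygen atoms. In the chain, C3-C2 and C4-C9 drop to single bonds. Electronic energies in the gas phase are used throughout; reaction energies are differences between the separate, relaxed molecules of the two sides; the geometries come from B3LYP-D3(BJ)/def2-SVP and stay the same at both levels. The reaction energy of this step is 11.7 kcal/mol at B3LYP-D3(BJ)/def2-SVP, 20.5 kcal/mol at ωB97M-V/def2-TZVP; that is a shift of +8.8 kcal/mol. For this class (137 counted steps), the shift has its median at +7.2 kcal/mol; +5.3 kcal/mol to +8.6 kcal/mol holds eight of ten; this step, one of those counted, lies over that span. For a further step of this class, its reaction energy at B3LYP-D3(BJ)/def2-SVP plus 7.2 kcal/mol stands for the one at ωB97M-V/def2-TZVP, usually to within 1.9 kcal/mol, as far as that span reaches from the median; such a margin covers the move from one level to the other and says nothing of the error left at the second. Applied to this step, the rule turns 11.7 kcal/mol into 18.9 kcal/mol (plus 7.2 kcal/mol); the value computed at ωB97M-V/def2-TZVP is 20.5 kcal/mol; the two values lie 1.6 kcal/mol apart, inside the margin; since the margin is the span's longer side, a step beyond the end nearer the median can still lie inside it.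

How often such an estimate holds was counted on some computed cases of the class; for further cases it may hold less often.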